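`C[N:6]1[C:9](=[O:5])[C:2](=[O:7])[CH:8]=[C:4]1c1ccc(F)cc1`

In the reactant a methyl group sits on the ring nitrogen N6, a para-fluorophenyl group sits on C4, and C8, the ring carbon bonded to C4, carries one hydrogen: `C[N:6]1[C:9](=[O:5])[C:2](=[O:7])[CH:8]=[C:4]1c1ccc(F)cc1>>C/[N:6]=[C:4](\c1ccc(F)cc1)[CH:8]=[C:2]=[O:7].[C-:9]#[O+:5]`. The step drawn here, read from left to right, is a loss of carbon monoxide from a pyrrole-2,3-dione to an imidoylketene. The reactant is one molecule with a five-membered ring built from N6, C9, C2, C8 and C4. C9 and C2 are neighbouring ring carbonyl carbons: C9 bears O5 and is bonded to N6, while C2 bears O7 and is bonded to C8. The ring double bond joins C8 and C4, and a single bond joins N6 and C4. Two bonds break, N6-C9 and C9-C2, and both belong to the same ring carbon, C9. C9 thereby leaves the ring with O5 as a separate molecule, and the five-membered ring is open. The C9-O5 bond rises to a triple bond, and this small product is carbon monoxide, `[C-:9]#[O+:5]`, drawn with a formal negative charge on C9 and a formal positive charge on O5. As drawn, no pair of atoms that was unbonded in the reactant becomes bonded. The open chain `C/[N:6]=[C:4](/[CH:8]=[C:2]=[O:7])c1ccc(F)cc1` runs from the methyl group through N6, C4, C8 and C2 to O7. In this chain N6-C4 rises to a double bond, C8-C4 drops to a single bond, and C2-C8 rises to a double bond. C4 now bears the para-fluorophenyl group and a double bond to N6, C8 bears its hydrogen, and C2 stands between two double bonds, one to C8 and one to O7, as the ketene unit. Counted from the reactant at its lowest located minimum; in this class one molecule passes through the saddle point; all at B3LYP-D3(BJ)/def2-SVP in the gas phase, the geometries and harmonic frequencies too. The energy that vibrations keep at absolute zero, the zero-point energy, differs between starting point and saddle point: that difference is added. In electronic energy 45.3 kcal/mol, with zero-point energy 41.8 kcal/mol: this reaction's correction comes to -3.5 kcal/mol. Four in five of 176 counted reactions of the class show a correction from -3.7 kcal/mol to -3.2 kcal/mol, median -3.5 kcal/mol. A margin of 0.3 kcal/mol around the electronic barrier less 3.5 kcal/mol took in at least four in five of these reactions: keep it for a further reaction. Here: 45.3 kcal/mol less 3.5 kcal/mol leaves 41.8 kcal/mol, against 41.8 kcal/mol computed: 0.0 kcal/mol apart, inside the margin.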